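Start with the groups around the reacting atoms in `C/[N:1]=[N:3]/[CH:4](C)[CH3:7]`. N3 is one end of a nitrogen-nitrogen double bond whose other end, N1, carries a methyl group. N3 is bonded to C4, and C4 holds one hydrogen and two methyl groups, one of them C7. In the product `C/[N:1]=[N+:3](\[CH3:7])[CH-:4]C` that methyl carbon sits on nitrogen. As drawn, C4-C7 breaks and C7-N3 forms, a shift of a methyl group from a carbon to the neighbouring nitrogen. N3 is left with a formal positive charge and C4, which keeps its hydrogen and its remaining methyl group, with a formal negative one.

At the saddle point C4, N3 and C7 make up a three-membered ring, and N1 stands outside it. The structures of the saddle point and of the minima on both sides were optimised at B3LYP-D3(BJ)/def2-SVP; the other levels are single points on those structures.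

How high is the barrier for moving a methyl group in this way? And how far does the number differ when the energies are taken at another level?

A word on conventions comes before the numbers: energies are given in electronic energy at B3LYP-D3(BJ)/def2-SVP in the gas phase, unless something else is named, and a barrier is counted from the minimum at the reactant end of the path.

The shifts come ahead of the barriers themselves. In the calculation, going from B3LYP-D3(BJ)/def2-SVP to M06-2X/def2-TZVP//B3LYP-D3(BJ)/def2-SVP, in electronic energy in the gas phase, raises the barrier, counted from the minimum at the reactant end of the path, by 4.0 kcal/mol. For the third level, going from B3LYP-D3(BJ)/def2-SVP to ωB97M-V/def2-TZVP//B3LYP-D3(BJ)/def2-SVP, in electronic energy in the gas phase, raises the barrier, counted from the minimum at the reactant end of the path, by 5.4 kcal/mol.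

Now the barriers, in the same order of levels. The methyl shift has a 73.3 kcal/mol barrier in electronic energy above the minimum at the reactant end of the path at B3LYP-D3(BJ)/def2-SVP in the gas phase. The next single point yields a 77.4 kcal/mol barrier in electronic energy above the minimum at the reactant end of the path at M06-2X/def2-TZVP//B3LYP-D3(BJ)/def2-SVP in the gas phase. The remaining one comes out as a 78.7 kcal/mol barrier in electronic energy above the minimum at the reactant end of the path at ωB97M-V/def2-TZVP//B3LYP-D3(BJ)/def2-SVP in the gas phase.

What does the product with its two formal charges cost against the starting azo compound? The geometry's own level puts it at a 24.1 kcal/mol reaction energy in electronic energy between the minima at the two ends of the path at B3LYP-D3(BJ)/def2-SVP in the gas phase. Next stands a 27.7 kcal/mol reaction energy in electronic energy between the minima at the two ends of the path at M06-2X/def2-TZVP//B3LYP-D3(BJ)/def2-SVP in the gas phase. The list closes with a 30.3 kcal/mol reaction energy in electronic energy between the minima at the two ends of the path at ωB97M-V/def2-TZVP//B3LYP-D3(BJ)/def2-SVP in the gas phase.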